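Which bonds have to be made and broken in `O=[C:2]1[CH2:9]/[C:3](=C\OC(F)(F)F)[O:8]1>>O=[C:2]=[CH2:9].FC(F)(F)OC=[C:3]=[O:8]`, and what does each atom in those bonds carry?

The step drawn here, read from left to right, is a [2+2] cycloreversion of a 4-alkylidene beta-lactone to two ketenes.

Two bonds have to break: C9-C3 breaks, and C2-O8 breaks. No new bond forms between atoms that are apart in the reactant. Two bonds that remain change their order: C9-C2 rises to a double bond, and O8-C3 rises to a double bond.

The reactant `O=[C:2]1[CH2:9]/[C:3](=C\OC(F)(F)F)[O:8]1` is one molecule built on a four-membered ring of C2, C9, C3 and O8. C2 is the carbonyl carbon of the lactone: it carries an exocyclic oxygen through a double bond, and it is bonded to the ring oxygen O8 and to C9. C9 is a methylene carbon with two hydrogens, and it links C2 to C3. C3 is bonded to O8 and C9, and it carries the alkylidene unit: an exocyclic double bond to a carbon that bears one hydrogen and a trifluoromethoxy group. That group is joined to the alkylidene carbon through its oxygen, and its three fluorine atoms are all on one carbon. C9-C3 and C2-O8 lie opposite each other in the ring and share no atom. Cutting the ring across these two bonds divides its atoms into two pairs, C2 with C9 and C3 with O8.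

The products are two ketenes. In `[CH2:9]=[C:2]=O`, C2 now bears two double bonds, one to its oxygen and one to C9, and C9 has its two hydrogens. In `[O:8]=[C:3]=COC(F)(F)F`, C3 now bears two double bonds, one to O8 and one to the alkylidene carbon, which has its hydrogen and the trifluoromethoxy group.

B3LYP-D3(BJ)/def2-SVP, gas phase, for energies, geometries and harmonic frequencies alike; in this class one molecule passes through the saddle point, and both barriers count from the reactant at its lowest located minimum.

Vibrations keep half a quantum each even at absolute zero: the zero-point energy; its change on the way to the saddle point goes into the barrier.

The barrier goes from 44.1 kcal/mol in electronic energy to 41.4 kcal/mol with zero-point energy: by -2.7 kcal/mol.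

Over 55 counted reactions of the class: a median of -2.8 kcal/mol, -3.1 kcal/mol to -2.6 kcal/mol for four in five.

For a further reaction of the class: its electronic barrier less 2.8 kcal/mol, margin 0.3 kcal/mol: enough in at least four of five counted reactions.

For this reaction the median correction gives 41.3 kcal/mol, the computed barrier 41.4 kcal/mol: a gap of 0.1 kcal/mol, inside the margin.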